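The bonds to be made and broken, named by their atom labels, all sit in this drawing: `N#CC[N:2]=[N+:1]=[N-:3].N#CC[CH:5]=[CH2:8]>>N#CC[N:2]1[N:1]=[N:3][C@@H:5](CC#N)[CH2:8]1`. The step drawn here, read from left to right, is a 1,3-dipolar cycloaddition of an azide to an alkene. Two new bonds have to be made, N2-C8 and N3-C5, and each of them joins the azide to the alkene. Within the azide, N2-N1 drops to a single bond. Within the alkene, C8-C5 drops to a single bond. Nothing breaks outright in the drawing: each of those atom pairs stays joined, and every atom of both molecules ends up in the product.

The azide is `N#CC[N:2]=[N+:1]=[N-:3]`. Its three nitrogens form a chain, with N1 in the middle carrying the formal plus charge and N3 at the open end carrying the formal minus charge. N2 carries a cyanomethyl group, a methylene with a cyano group on it. The alkene is `[CH2:8]=[CH:5]CC#N`, and C5 and C8 are the two carbons of its double bond. C8 is a bare methylene end with two hydrogens, while C5 carries one hydrogen and a second cyanomethyl group. So the same group sits on N2 and on C5. The labels give the pairing: N2, the nitrogen with the group, meets the unsubstituted carbon C8, and N3, the open-end nitrogen, meets the substituted carbon C5.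

The product, `N#CC[C@H:5]1[CH2:8][N:2](CC#N)[N:1]=[N:3]1`, has one new ring of five atoms, three nitrogens and two carbons, and the formal charges of the azide are gone. N2 now bears its cyanomethyl group, N1 and C8. N3 is joined to C5 and, by a double bond, to N1. C5 now bears its hydrogen, its cyanomethyl group, N3 and C8, which makes it a stereocentre, drawn as one configuration.

The geometries come from B3LYP-D3(BJ)/def2-SVP; the barriers, electronic energies in the gas phase, count from the separated molecules. This step's barrier reads 18.9 kcal/mol at M06-2X/def2-TZVP and 17.0 kcal/mol at ωB97M-V/def2-TZVP, a move by -1.9 kcal/mol. Among the 443 steps of its class computed alike the median move is -2.4 kcal/mol; between -2.7 kcal/mol and -1.9 kcal/mol lie eight of ten: this step lies at the upper edge of that span. What to allow for on a next step of this class computed alike: 0.5 kcal/mol around the barrier at M06-2X/def2-TZVP with the class's median added, as in eight of ten or more of these steps. For this step too the sum came within the allowance: 16.5 kcal/mol, 0.5 kcal/mol from its barrier at ωB97M-V/def2-TZVP.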